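Two molecules stand at the start. The dipole `C/[N+:7]([CH2-:8])=[CH:1]/C` has a methyl group on its middle atom N7, which bears the positive formal charge. C1 carries a second methyl group and one hydrogen, and C8, with the negative formal charge, is a methylene end. The alkene `N#CC[CH:3]=[CH2:9]` has a cyanomethyl group on C3, with the cyano group one carbon away from that atom, and C9 is a methylene end.

In how many ways can the ends meet? Each end of the dipole has to find one end of the alkene, and there are two pairings. In the first, C1-C9 and C8-C3 form, as in `C/[N+:7]([CH2-:8])=[CH:1]/C.N#CC[CH:3]=[CH2:9]>>C[N:7]1[CH2:8][C@@H:3](CC#N)[CH2:9][C@@H:1]1C`: the substituted carbons C1 and C3 stay apart, with C9 between them. In the second, C1-C3 and C8-C9 form, as in `C/[N+:7]([CH2-:8])=[CH:1]/C.N#CC[CH:3]=[CH2:9]>>C[N:7]1[CH2:8][CH2:9][C@H:3](CC#N)[C@H:1]1C`: the substituted carbons are bonded to each other. Either way a ring of five atoms closes, C1-N7 drops to a single bond, and so does C3-C9.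

What else divides the paths? Each pairing runs in an endo and an exo form, four paths in all. The products differ in relative configuration: `C[C@H]1C[C@H](CC#N)CN1C` and `C[C@@H]1C[C@H](CC#N)CN1C` from the endo and exo apart paths, `C[C@@H]1[C@@H](CC#N)CCN1C` and `C[C@@H]1[C@H](CC#N)CCN1C` from the endo and exo bonded paths. What remains open is how evenly the new bonds form on each path, how high each barrier is, and whether the four can be told apart.

How evenly, then, do the two new bonds grow? For this question, bond orders are Wiberg bond orders in the IAO basis and charges are IAO charges, at B3LYP-D3(BJ)/def2-SVP. C1-C9 and C8-C3 are about equally far along at the transition state of the endo substituted carbons apart path, and the two forming bonds have made 24% of their change in bond order on average at the transition state of the endo substituted carbons apart path. That saddle point has a synchronicity of 0.96 at the transition state of the endo substituted carbons apart path. At the transition state of the exo substituted carbons apart path, C1-C9 and C8-C3 are about equally far along, and the two forming bonds have made 23% of their change in bond order on average at the transition state of the exo substituted carbons apart path. The structure shows a synchronicity of 1.00 at the transition state of the exo substituted carbons apart path. At the transition state of the endo substituted carbons bonded path, C8-C9 and C1-C3 are about equally far along, and the two forming bonds have made 24% of their change in bond order on average at the transition state of the endo substituted carbons bonded path. Here the optimised structure has a synchronicity of 0.95 at the transition state of the endo substituted carbons bonded path. C8-C9 and C1-C3 are about equally far along at the transition state of the exo substituted carbons bonded path, and the two forming bonds have made 24% of their change in bond order on average at the transition state of the exo substituted carbons bonded path. This saddle point has a synchronicity of 0.96 at the transition state of the exo substituted carbons bonded path.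

How high are the barriers? Here the level is ωB97M-V/def2-TZVP//B3LYP-D3(BJ)/def2-SVP in the gas phase, energies are told in electronic energy and a barrier is measured from the separated molecules, save where something else is named. Taking the four in turn, the calculation finds a barrier of -0.3 kcal/mol in electronic energy above the separated molecules at ωB97M-V/def2-TZVP//B3LYP-D3(BJ)/def2-SVP in the gas phase on the endo substituted carbons apart path. Next comes a barrier of -0.7 kcal/mol in electronic energy above the separated molecules at ωB97M-V/def2-TZVP//B3LYP-D3(BJ)/def2-SVP in the gas phase on the exo substituted carbons apart path. Then there is a barrier of -1.6 kcal/mol in electronic energy above the separated molecules at ωB97M-V/def2-TZVP//B3LYP-D3(BJ)/def2-SVP in the gas phase on the endo substituted carbons bonded path. The fourth value is a barrier of -1.0 kcal/mol in electronic energy above the separated molecules at ωB97M-V/def2-TZVP//B3LYP-D3(BJ)/def2-SVP in the gas phase on the exo substituted carbons bonded path.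

Can one path be singled out? The computed barriers span a range of 1.3 kcal/mol between the lowest and the highest value of the barrier in electronic energy above the separated molecules at ωB97M-V/def2-TZVP//B3LYP-D3(BJ)/def2-SVP in the gas phase in the series. Within the bonded pairing, the barrier in electronic energy above the separated molecules at ωB97M-V/def2-TZVP//B3LYP-D3(BJ)/def2-SVP in the gas phase of the endo substituted carbons bonded path and that of the exo substituted carbons bonded path lie 0.6 kcal/mol apart, which counts as about the same. The endo substituted carbons bonded path and the exo substituted carbons bonded path lie too close to name a winner. Between the two endo paths, the barrier in electronic energy above the separated molecules at ωB97M-V/def2-TZVP//B3LYP-D3(BJ)/def2-SVP in the gas phase on the endo substituted carbons apart path, -0.3 kcal/mol, is higher than that on the endo substituted carbons bonded path, -1.6 kcal/mol. Between the two exo paths, the barrier in electronic energy above the separated molecules at ωB97M-V/def2-TZVP//B3LYP-D3(BJ)/def2-SVP in the gas phase on the exo substituted carbons apart path, -0.7 kcal/mol, and that on the exo substituted carbons bonded path, -1.0 kcal/mol, are about the same.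

Where on the path do the saddle points stand? The transition state is early in all four paths.

What charges do the alkene carbons carry in the two endo saddle points? One of them has C9 with a charge of -0.32 e at the transition state of the endo substituted carbons apart path and C3 with a charge of -0.18 e. The other has C9 with a charge of -0.32 e at the transition state of the endo substituted carbons bonded path and C3 with a charge of -0.18 e.

What energy separates the two sides of each reaction? Taken in the same order as the barriers, the calculation has a reaction energy on the endo substituted carbons apart path of -73.2 kcal/mol in electronic energy between the separate, relaxed molecules of the two sides at ωB97M-V/def2-TZVP//B3LYP-D3(BJ)/def2-SVP in the gas phase. Then comes a reaction energy on the exo substituted carbons apart path of -73.8 kcal/mol in electronic energy between the separate, relaxed molecules of the two sides at ωB97M-V/def2-TZVP//B3LYP-D3(BJ)/def2-SVP in the gas phase. Next stands a reaction energy on the endo substituted carbons bonded path of -73.5 kcal/mol in electronic energy between the separate, relaxed molecules of the two sides at ωB97M-V/def2-TZVP//B3LYP-D3(BJ)/def2-SVP in the gas phase. The fourth is a reaction energy on the exo substituted carbons bonded path of -72.7 kcal/mol in electronic energy between the separate, relaxed molecules of the two sides at ωB97M-V/def2-TZVP//B3LYP-D3(BJ)/def2-SVP in the gas phase.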